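Only one group separates the two alkynes, `C#CCc1ccoc1` and `C#CCC(F)(F)F`: the methylene carbon on the alkyne carries a 3-furyl group in the one and a trifluoromethyl group in the other. The partner is `[S-][N+]#Cc1ccccc1` in both reactions.

Before asking what the change does, it has to be clear where it stands, and the drawn reaction of the 3-furyl member tells that: `c1ccc([C:2]#[N+:1][S-:8])cc1.c1cc(C[C:9]#[CH:4])co1>>c1ccc(-[c:2]2[n:1][s:8][cH:4][c:9]2Cc2ccoc2)cc1`. Two bonds form, C2-C9 and S8-C4. The alkyne carbons C9 and C4 end up inside the new ring, with C2, N1 and S8 as the other ring atoms. The product holds a five-membered ring. The changed group takes part in neither new bond. The methylene carbon sits next to the reacting atom C9, and the group sits beyond it.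

Does a group that stands off the reacting atoms reach the barrier at all? If it does, does anything change at the transition state, at C2-C9 or at S8-C4? And does the end of the step move with it?

The barrier is the thing to settle at the outset, and that needs a convention for the energy: what follows is electronic energy at ωB97M-V/def2-TZVP on geometries from B3LYP-D3(BJ)/def2-SVP in the gas phase, with each barrier counted from the separated molecules, wherever nothing else is named. In the calculation, from the trifluoromethyl member to the 3-furyl member the barrier in electronic energy above the separated molecules at ωB97M-V/def2-TZVP//B3LYP-D3(BJ)/def2-SVP in the gas phase goes down by 1.1 kcal/mol, from 11.0 kcal/mol to 9.9 kcal/mol.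

What has to be known next is what each transition state looks like. The bond orders are of Wiberg's kind, in the IAO basis, at B3LYP-D3(BJ)/def2-SVP. The inquiry starts at C2-C9, the new bond on the carbon that bears the methylene, and then moves to S8-C4, at the far end of the alkyne. Distances and progress of both bonds can be set side by side for the pair: the two members are about the same in the C2-C9 distance, the S8-C4 distance, the share of its change in bond order that C2-C9 has made and the share of its change in bond order that S8-C4 has made, all at the transition state.

Where on the path do these structures stand? The transition state is early in both members.

Within each member, one more thing needs checking: does one new bond run ahead of the other? For the 3-furyl group the computed structure answers it: S8-C4 and C2-C9 are about equally far along at the transition state of the 3-furyl member. The trifluoromethyl group then has to pass the same test, and here at the transition state of the trifluoromethyl member, S8-C4 and C2-C9 are about equally far along.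

That leaves the finished rings. How do the two steps end? In the calculation, the reaction energy in electronic energy between the separate, relaxed molecules of the two sides at ωB97M-V/def2-TZVP//B3LYP-D3(BJ)/def2-SVP in the gas phase for the trifluoromethyl member, -86.6 kcal/mol, is lower than that for the 3-furyl member, -85.2 kcal/mol.

Does the gap between the two barriers survive when the energy comes from the method that produced the geometries? Here, the barrier in electronic energy above the separated molecules at B3LYP-D3(BJ)/def2-SVP in the gas phase for the 3-furyl member, 5.9 kcal/mol, is lower than that for the trifluoromethyl member, 7.5 kcal/mol.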